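`C[C@@:9](c1ccc(Br)cc1)([CH2:8][CH:1]=[CH2:6])[CH:4]=[CH2:3]`

The ring in which the bonds change has six atoms, C6, C1, C8, C9, C4 and C3, and the reaction as drawn holds them all: `C[C@@:9](c1ccc(Br)cc1)([CH2:8][CH:1]=[CH2:6])[CH:4]=[CH2:3]>>C/[C:9](c1ccc(Br)cc1)=[CH:4]\[CH2:3][CH2:6][CH:1]=[CH2:8]`.

What does the drawing ask of these atoms? In the reactant, C9 carries a methyl group, a bromophenyl group, a vinyl group made of C4 and C3, and an allyl group made of C8, C1 and C6. The two ends of the ring, C6 and C3, are both methylene ends. C6-C3 forms and C8-C9 breaks. C1-C8 rises to a double bond and C9-C4 rises to a double bond, while C6-C1 drops to a single bond and C4-C3 drops to a single bond. In the product, C9 still bears its methyl and bromophenyl groups, and a chain through C4, C3, C6 and C1 ends at C8, a methylene end.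

The step drawn here, read from left to right, is a Cope rearrangement.

What shape do the six reacting atoms take at the saddle point? In the optimised structure they lie roughly as in the boat form of cyclohexane, not as in its chair form.

That leaves the height of the saddle point. How high is it, from where is it counted, and does the number stay put when the level changes?

One convention comes before any number: unless something else is named, an energy here is an electronic energy at ωB97M-V/def2-TZVP on geometries from B3LYP-D3(BJ)/def2-SVP in the gas phase and a barrier is counted from the reactant at its lowest located minimum. For this step the calculation finds a 45.0 kcal/mol barrier above the reactant at its lowest located minimum, in electronic energy at ωB97M-V/def2-TZVP//B3LYP-D3(BJ)/def2-SVP in the gas phase.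

From where else can the count begin? The path has a minimum of its own at its reactant end. The same saddle point also carries a 44.4 kcal/mol barrier above the minimum at the reactant end of the path, in electronic energy at ωB97M-V/def2-TZVP//B3LYP-D3(BJ)/def2-SVP in the gas phase.

What do other levels give on the same structures? With the saddle point and the minima on both sides kept as optimised at B3LYP-D3(BJ)/def2-SVP, the barrier in electronic energy above the reactant at its lowest located minimum in the gas phase comes to 35.1 kcal/mol at B3LYP-D3(BJ)/def2-SVP, 35.1 kcal/mol at B3LYP-D3(BJ)/6-31G(d), 34.1 kcal/mol at B3LYP-D3(BJ)/def2-TZVP, 42.2 kcal/mol at M06-2X/def2-TZVP and 45.0 kcal/mol at ωB97M-V/def2-TZVP.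

Each of these values can be set against the level of the geometries. Taking that reference, from B3LYP-D3(BJ)/def2-SVP to B3LYP-D3(BJ)/6-31G(d)//B3LYP-D3(BJ)/def2-SVP the barrier, counted from the reactant at its lowest located minimum, moves by 0.0 kcal/mol: the two values count as about the same; both barriers are in electronic energy in the gas phase. In a second comparison, from B3LYP-D3(BJ)/def2-SVP to M06-2X/def2-TZVP//B3LYP-D3(BJ)/def2-SVP the barrier, counted from the reactant at its lowest located minimum, rises by 7.1 kcal/mol; both barriers are in electronic energy in the gas phase.

Where does the step lead?

The step has a reaction energy of -6.2 kcal/mol between the minima at the two ends of the path, in electronic energy at B3LYP-D3(BJ)/def2-SVP in the gas phase. The step shows a reaction energy of -3.7 kcal/mol between the minima at the two ends of the path, in electronic energy at ωB97M-V/def2-TZVP//B3LYP-D3(BJ)/def2-SVP in the gas phase.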